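The ring in which the bonds change has five atoms, and I read them off the drawing: `c1csc([C:6]#[N+:4][O-:7])c1.COC(=O)[CH:5]=[CH2:9]>>COC(=O)[C@H:5]1[C:6](c2cccs2)=[N:4][O:7][CH2:9]1`. They are C6, N4, O7, C9 and C5. C6-C5 forms. O7-C9 forms. C5-C9 drops to a single bond. C6-N4 is drawn triple on the left and double on the right. The thiophene ring stays on C6, and the ester group stays on C5. As drawn, from left to right, this step is a 1,3-dipolar cycloaddition of a nitrile oxide to an alkene.

Now the questions. How high is the climb to the saddle point? Does that height depend on the kind of energy I take? Does it depend on where I start the count? I commit to one convention before I touch a number. Unless something else is named, an energy here is an electronic energy at ωB97M-V/def2-TZVP on geometries from B3LYP-D3(BJ)/def2-SVP in the gas phase and a barrier is counted from the separated molecules.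

The calculation gives a 10.4 kcal/mol barrier at ωB97M-V/def2-TZVP//B3LYP-D3(BJ)/def2-SVP in the gas phase, in electronic energy, above the separated molecules. That is my baseline. I go through the kinds of energy one at a time. Zero-point energy comes in now and brings an 11.3 kcal/mol barrier at ωB97M-V/def2-TZVP//B3LYP-D3(BJ)/def2-SVP in the gas phase, in electronic energy with zero-point energy, above the separated molecules. Enthalpy is next, with a 10.8 kcal/mol barrier at ωB97M-V/def2-TZVP//B3LYP-D3(BJ)/def2-SVP in the gas phase, in enthalpy, above the separated molecules. Free energy comes out as a 23.9 kcal/mol barrier at ωB97M-V/def2-TZVP//B3LYP-D3(BJ)/def2-SVP in the gas phase, in free energy (harmonic, 1 atm), above the separated molecules.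

One treatment remains. In the scheme of Grimme, each vibration's entropy lies between that of a harmonic oscillator and that of a free rotor, the softer vibration sitting closer to the rotor, while zero-point energy and enthalpy stay harmonic. Applied to this saddle point, low modes after Grimme give a 25.0 kcal/mol barrier at ωB97M-V/def2-TZVP//B3LYP-D3(BJ)/def2-SVP in the gas phase, in free energy (low modes after Grimme, 1 atm), above the separated molecules. I change the standard state now. The harmonic treatment leaves me with a 22.0 kcal/mol barrier at ωB97M-V/def2-TZVP//B3LYP-D3(BJ)/def2-SVP in the gas phase, in free energy (harmonic, 1 M), above the separated molecules. The treatment after Grimme brings me to a 23.1 kcal/mol barrier at ωB97M-V/def2-TZVP//B3LYP-D3(BJ)/def2-SVP in the gas phase, in free energy (low modes after Grimme, 1 M), above the separated molecules.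

Now the zero. Up to here I have counted from the separated molecules. Is there a second place to start? The calculation has a 16.4 kcal/mol barrier at ωB97M-V/def2-TZVP//B3LYP-D3(BJ)/def2-SVP in the gas phase, in electronic energy, above the complex of the two partners. From the same start I also read an 18.3 kcal/mol barrier at ωB97M-V/def2-TZVP//B3LYP-D3(BJ)/def2-SVP in the gas phase, in free energy (harmonic, 1 atm), above the complex of the two partners. How far apart do the two zeros lie? Counted from the complex of the two partners the barrier in electronic energy at B3LYP-D3(BJ)/def2-SVP in the gas phase is 8.2 kcal/mol higher than counted from the separated molecules. The depth of the complex is no sharp number here: in a double-zeta basis close partners borrow each other's basis functions, and that lowers both the complex and the transition state by a few kcal/mol against the separated molecules.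

Where does the step lead? I land on a reaction energy of -42.0 kcal/mol at ωB97M-V/def2-TZVP//B3LYP-D3(BJ)/def2-SVP in the gas phase, in electronic energy, between the minima at the two ends of the path. I note a reaction energy of -33.4 kcal/mol at B3LYP-D3(BJ)/def2-SVP in the gas phase, in electronic energy, between the minima at the two ends of the path.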